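The bonds to be made and broken can be read off the labelled reaction `COC(=O)O[C:7](/[CH:6]=[CH:4]/CCC[CH:5]=[CH2:1])=[CH2:2]>>COC(=O)O[C:7]1=[CH:6][C@@H:4]2CCC[C@@H:5]2[CH2:1][CH2:2]1`. Two bonds form, C4-C5 and C2-C1, and no bond breaks outright. The chain of C2, C7, C6 and C4 carries two double bonds, C7-C2 and C4-C6, joined through the single bond C6-C7: a conjugated diene. The other end of the molecule holds a third double bond, C5-C1, with C1 as its methylene end. Three methylene groups link C4 to C5, so the diene and the alkene belong to one molecule and the cycloaddition is intramolecular. Each end of the diene takes up one alkene carbon: C4 bonds to C5, and C2 bonds to C1. C7-C2, C4-C6 and C5-C1 each drop to a single bond, and C6-C7 rises to a double bond. This is the bookkeeping of a Diels-Alder cycloaddition: three double bonds go in, one comes out, and two new single bonds appear. The product is a fused bicycle. Its six-membered ring runs through C7, C6, C4, C5, C1 and C2 and holds the new double bond C6-C7. Its five-membered ring consists of C4, C5 and the three methylene groups, and the two rings share C4-C5. The methyl carbonate group stands on C7 through an oxygen atom in both structures, and none of its own bonds changes. C4 and C5, each with one hydrogen, are stereocentres in the product, and C1 and C2 end as ring methylene groups. The saddle point between these two structures has the cis shape. How high is the barrier to it?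

No structure was relaxed in a solvent: each number there rests on single points at the gas-phase geometries and is set against the gas phase; energies are electronic, at B3LYP-D3(BJ)/def2-SVP, the barrier counted from the minimum at the reactant end of the path; 0.5 kcal/mol or less counts as about the same. For this cycloaddition the calculation finds a barrier of 18.5 kcal/mol in the gas phase. For acetonitrile, the conductor-like model raises the barrier by 0.6 kcal/mol; SMD raises it by 0.5 kcal/mol: the second counts as about the same as in the gas phase. For toluene, the conductor-like model raises the barrier by 0.3 kcal/mol; SMD leaves it unchanged to the tenth of a kcal/mol: both count as about the same as in the gas phase. Acetonitrile and toluene leave the barrier about where the other does, 0.3 kcal/mol apart, both in the conductor-like model. The charges are IAO charges. The labelled atoms as drawn are the six carbons C1, C2, C4, C5, C6 and C7, at which C4-C5 and C2-C1 form, C6-C7 rises to a double bond, and C4-C6, C7-C2 and C5-C1 each drop to a single bond. Signs aside, the labelled atoms bear about as much charge at the transition state as at the reactant end of the path. In every 100 steps computed alike whose labelled atoms bear about as much charge, signs aside, at the transition state, acetonitrile in the conductor-like model lowers the barrier in 46, raises it in 18 and leaves it about the same in 36: this step belongs to the 18 with the higher barrier; in SMD acetonitrile leaves this step's barrier about the same.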